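Which bonds have to be made and broken in this reaction, `COC(OC)[C:3]#[N+:1][N-:2]/[C:6](OC)=[N:4]/C>>COC(OC)[c:3]1[n:4](C)[c:6](OC)[n:2][n:1]1`? The step drawn here, read from left to right, is a ring closure of an N-imidoyl nitrile imine to a 4H-1,2,4-triazole. You make one bond, C3-N4, which closes the ring, and you break none. What do you have on the left? You have an open chain with formal charges on two neighbouring nitrogens: N1 carries the plus and N2 the minus. C3 is joined to N1 by a triple bond and carries a dimethoxymethyl group. N2 is joined to C6, C6 carries a methoxy group and a double bond to N4, and N4 carries a methyl group. And on the right? You have a neutral five-membered ring of three nitrogens and two carbons, with no formal charge on any atom. How do the remaining bonds read if you draw that ring with localised double bonds? C6-N4 drops to a single bond. N2-C6 rises to a double bond. C3-N1, a triple bond in the chain, is a double bond in the ring. N4 ends up with three bonds to carbon: one to the methyl carbon, one to C3 and one to C6. By reaction energy is meant the difference between the reactant and the product, each at its lowest located minimum; electronic energies in the gas phase are used throughout; both levels are run on one set of geometries, from B3LYP-D3(BJ)/def2-SVP. This step's reaction energy reads -55.3 kcal/mol at B3LYP-D3(BJ)/def2-SVP and -53.6 kcal/mol at B3LYP-D3(BJ)/def2-TZVP: the reaction energy shifts by +1.7 kcal/mol. In this class, with 65 steps counted, the shift has a median of +1.7 kcal/mol, eight of ten from +1.0 kcal/mol to +2.2 kcal/mol; this step is among those counted and lies inside that span. On a further step of the class, the class's rule gives that step's reaction energy at B3LYP-D3(BJ)/def2-TZVP as the one at B3LYP-D3(BJ)/def2-SVP plus 1.7 kcal/mol, give or take 0.7 kcal/mol, as far as that span reaches from the median; the margin tells how well the one level can stand in for the other in this class, not how accurate either is. Worked on this step, -55.3 kcal/mol plus 1.7 kcal/mol makes -53.6 kcal/mol: the value at B3LYP-D3(BJ)/def2-TZVP, to the tenth; if the 1.7 kcal/mol is left out, the gap comes to 1.7 kcal/mol. B3LYP-D3(BJ)/def2-TZVP puts this step's reaction energy too high: on the same geometries ωB97M-V/def2-TZVP gives -63.1 kcal/mol.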